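The two reactants, `C/[C:8](=[N:9]\O)[CH:3](C)[C:6]#N` and `C/[C:8]([CH2:3][C:6]#N)=[N:9]\O`, share one skeleton. The oxime carbon C8 bears a methyl group and is doubly bonded to N9, which bears the hydroxyl group. C8 is also bonded to the saturated carbon C3, and C3 bears the cyano group through its carbon C6. In the products, `C/[CH:3]=[C:8](/C)[N:9](O)[C:6]#N` and `[CH2:3]=[C:8](C)[N:9](O)[C:6]#N`, the cyano group stands on N9. Between the two pictures N9-C6 forms and C3-C6 breaks. C3-C8 rises to a double bond, and C8-N9 drops to a single bond. The four reacting atoms C3, C8, N9 and C6 make up a ring of four atoms at the saddle point. The labelled reaction of the methyl member is `C/[C:8](=[N:9]\O)[CH:3](C)[C:6]#N>>C/[C:8]([N:9](O)[C:6]#N)=[CH:3]/C`.

The one change sits on C3, an atom that gives up a bond: a methyl group in one member, a hydrogen in the other.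

The forecaster pictured the cyano group as keeping much of the electron density of the breaking bond. It reasoned that C3 would be partly depleted of electrons and would be flattening at the saddle point. A methyl group there should donate electron density to C3, and it should make the emerging double bond more substituted. The forecaster thought that this would stabilise both the transition state and the product against the reactant. The reactant was expected to profit from the methyl group only through ordinary branching. The forecaster concluded that the methyl member would have the lower barrier, and it expected a moderate gap since C3 would never become a full cation.

For the energies, barriers are counted from the reactant as the data set optimised it on its own; unless something else is named they are given in electronic energy, in the gas phase, at B3LYP-D3/TZVP. The energies are the RGD1 data set's own, at B3LYP-D3/TZVP; the set assigned each saddle point to its reaction with a trained classifier and reports no path followed from any of them at a DFT level; bond orders and charges are ours, at B3LYP-D3(BJ)/def2-SVP on the data set's geometries. The calculation gives the following for the pair: the barrier in electronic energy at B3LYP-D3/TZVP in the gas phase (above the reactant as the data set optimised it on its own) of the methyl member lies 1.6 kcal/mol above that of the hydrogen member. On which member has which barrier: the blind forecast that the methyl member would have the lower barrier does not hold: the barrier in electronic energy at B3LYP-D3/TZVP in the gas phase (above the reactant as the data set optimised it on its own) for the methyl member, 73.4 kcal/mol, is higher than that for the hydrogen member, 71.8 kcal/mol. On the size of the gap: the blind forecast of 2.0 kcal/mol for the gap by which the methyl member would lie below the other, both barriers taken in electronic energy at B3LYP-D3/TZVP in the gas phase (above the reactant as the data set optimised it on its own), came out 3.6 kcal/mol too large.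

The methyl group stands on C3. The bond to ask about next is C3-C6. The calculation finds that C3-C6 at the transition state of the methyl member, 1.97 Å, is longer than that bond at the transition state of the hydrogen member, 1.93 Å. For what follows, by bond order is meant the Wiberg bond order in the IAO basis, at B3LYP-D3(BJ)/def2-SVP on the data set's geometries. Within each saddle point the two bonds of the cyano carbon are set side by side: at the transition state of the methyl member, C3-C6 is less advanced than N9-C6, and N9-C6 is further along than C3-C6 at the transition state of the hydrogen member. Across the pair, the two members are about the same in the N9-C6 distance, the share of its change in bond order that N9-C6 has made and the share of its change in bond order that C3-C6 has made, all at the transition state. On the position of the saddle point, the transition state is late in both members. For the product side the calculation finds that the reaction energy in electronic energy at B3LYP-D3/TZVP in the gas phase (between the molecules of the two sides, each as the data set optimised it on its own) for the hydrogen member, 23.9 kcal/mol, and that for the methyl member, 24.6 kcal/mol, are about the same.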